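`CC(C)[C:8]([CH2:4][O:9][CH:7]=[CH2:2])=[CH2:3]`

Student: If I see only the two drawn structures, how close can I get to the transition state of this rearrangement, and how high is the climb?

Tutor: Let us follow a forecaster who had nothing but the drawings. The forecaster thought at once of a shift within one cyclic array of six atoms, with no intermediate on the way. The forecaster reasoned that the chair arrangement would keep the two three-atom fragments staggered. The forecaster argued that the oxygen lone pair should pull the transition state toward a somewhat dissociative character, so the breaking bond was expected to be well stretched and the forming bond was expected to be still long. The forecaster assumed that the isopropyl group on C8 would stabilise the middle of the allyl fragment, and it reasoned that this should take a little off the barrier of the unsubstituted parent. The forecaster judged that bond making and bond breaking would stand roughly midway, and it thought that the energy released by the new carbonyl group would not be enough to change that label.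

Now the molecule itself. The reactant is `CC(C)[C:8]([CH2:4][O:9][CH:7]=[CH2:2])=[CH2:3]` and the product is `CC(C)[C:8](=[CH2:4])[CH2:3][CH2:2][CH:7]=[O:9]`. Reading the drawings, C2-C3 forms and O9-C4 breaks. C7-O9 rises to a double bond and C4-C8 rises to a double bond. C2-C7 drops to a single bond and C8-C3 drops to a single bond. The reacting atoms C2, C7, O9, C4, C8 and C3 make up a ring of six atoms at the saddle point, a chair.

Take the carbon-carbon contact to begin with. The optimised saddle point has C2-C3 at 2.37 Å at the transition state. On this distance, the forecast of 2.30 Å for C2-C3 is 0.07 Å shorter than the calculated value and counts as a hit. Then the ether bond: it starts with O9-C4 at 1.42 Å at the reactant end of the path, and the saddle point shows O9-C4 at 1.93 Å at the transition state. The forecast of 1.92 Å for O9-C4 is 0.01 Å shorter than the calculated value and counts as a hit.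

How far along are the two bonds? A word on terms: by bond order is meant the Wiberg bond order in the IAO basis, by charge the IAO charge, at B3LYP-D3(BJ)/def2-SVP. In the calculation C2-C3 stands at 31% of its change in bond order at the transition state, while O9-C4 stands at 53% of its change in bond order. Over the pair, the two forming and breaking bonds have made 42% of their change in bond order on average. Regarding the place of the saddle point on the path, the blind forecast that the transition state would be central holds: the transition state is central.

Only now do we need energies, and here is the convention: energies are given in electronic energy with zero-point energy at ωB97M-V/def2-TZVP//B3LYP-D3(BJ)/def2-SVP in the gas phase, unless something else is named, and a barrier is counted from the minimum at the reactant end of the path. The product side comes with a reaction energy in electronic energy with zero-point energy between the minima at the two ends of the path at ωB97M-V/def2-TZVP//B3LYP-D3(BJ)/def2-SVP in the gas phase that comes to -17.1 kcal/mol. For the climb the computed answer is a 31.1 kcal/mol barrier in electronic energy with zero-point energy above the minimum at the reactant end of the path at ωB97M-V/def2-TZVP//B3LYP-D3(BJ)/def2-SVP in the gas phase. Set against that number, the blind forecast of 26.0 kcal/mol for the barrier in electronic energy with zero-point energy above the minimum at the reactant end of the path at ωB97M-V/def2-TZVP//B3LYP-D3(BJ)/def2-SVP in the gas phase lies 5.1 kcal/mol under the calculated value.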